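Let us put the step on the board: `COC(=O)C[N+:8](=[CH2:7])[O-:2].C1CC1[N:5]=[CH2:3]>>COC(=O)C[N:8]1[CH2:7][CH2:3][N:5](C2CC2)[O:2]1`. Two bonds form, C7-C3 and O2-N5. C7-N8 drops to a single bond, and C3-N5 drops to a single bond. Read along the product and we meet N8, C7, C3, N5 and O2 in one ring of five atoms, with the methylene carrying the ester group on N8 and the cyclopropyl group on N5. As drawn, from left to right, this step is a 1,3-dipolar cycloaddition of a nitrone to an imine. This way round is one of two ways in which these two partners could add; calculation alone does not settle which way such partners take in an experiment. The saddle point on our board is the endo one.

So what do we want to know? How high does this saddle point stand? Above which starting point do we count it, and in which kind of energy? Each choice gives its own number for one and the same structure.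

We fix our terms: the level is ωB97M-V/def2-TZVP//B3LYP-D3(BJ)/def2-SVP in the gas phase, the energies are given in electronic energy and a barrier is counted from the separated molecules, unless something else is named. On that footing the step carries a barrier of 23.5 kcal/mol at ωB97M-V/def2-TZVP//B3LYP-D3(BJ)/def2-SVP in the gas phase, in electronic energy, above the separated molecules. Now we walk along the kinds of energy. The next rung brings a barrier of 25.2 kcal/mol at ωB97M-V/def2-TZVP//B3LYP-D3(BJ)/def2-SVP in the gas phase, in electronic energy with zero-point energy, above the separated molecules. Then comes a barrier of 24.5 kcal/mol at ωB97M-V/def2-TZVP//B3LYP-D3(BJ)/def2-SVP in the gas phase, in enthalpy, above the separated molecules.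

The next quantity is the one that enters a rate expression: the reversible work of taking the starting species up to the saddle point at fixed temperature and pressure. Our walk now reaches a barrier of 38.5 kcal/mol at ωB97M-V/def2-TZVP//B3LYP-D3(BJ)/def2-SVP in the gas phase, in free energy (harmonic, 1 atm), above the separated molecules. A change in the vibrational treatment gives a barrier of 39.1 kcal/mol at ωB97M-V/def2-TZVP//B3LYP-D3(BJ)/def2-SVP in the gas phase, in free energy (low modes after Grimme, 1 atm), above the separated molecules. A change of standard state takes us to a barrier of 37.2 kcal/mol at ωB97M-V/def2-TZVP//B3LYP-D3(BJ)/def2-SVP in the gas phase, in free energy (low modes after Grimme, 1 M), above the separated molecules. Its harmonic counterpart is a barrier of 36.6 kcal/mol at ωB97M-V/def2-TZVP//B3LYP-D3(BJ)/def2-SVP in the gas phase, in free energy (harmonic, 1 M), above the separated molecules.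

Now the starting point. The two partners can also sit together as a complex, and that minimum at the reactant end of the path is a zero of its own. Our saddle point then carries a barrier of 31.1 kcal/mol at ωB97M-V/def2-TZVP//B3LYP-D3(BJ)/def2-SVP in the gas phase, in electronic energy, above the complex of the two partners. Its counterpart in free energy is a barrier of 32.8 kcal/mol at ωB97M-V/def2-TZVP//B3LYP-D3(BJ)/def2-SVP in the gas phase, in free energy (low modes after Grimme, 1 M), above the complex of the two partners. How far apart do the two zeros lie? Counted from the complex of the two partners the barrier in electronic energy at B3LYP-D3(BJ)/def2-SVP in the gas phase is 11.9 kcal/mol higher than counted from the separated molecules. Keep basis-set superposition in mind: with a double-zeta basis, partners that sit close use each other's basis functions, so the complex and the saddle point both come out a few kcal/mol too low relative to the separated molecules.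

Where does the step lead? The path closes with a 5.3 kcal/mol reaction energy at ωB97M-V/def2-TZVP//B3LYP-D3(BJ)/def2-SVP in the gas phase, in electronic energy, between the minima at the two ends of the path. The calculation also shows an 11.6 kcal/mol reaction energy at B3LYP-D3(BJ)/def2-SVP in the gas phase, in electronic energy, between the minima at the two ends of the path.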